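`Fc1ccc([C:2]#[N+:8][O-:1])cc1.N#C[C:6]#[C:9]C#N`

As drawn, a para-fluorophenyl group sits on C2, and a cyano group sits on each of C6 and C9: `Fc1ccc([C:2]#[N+:8][O-:1])cc1.N#C[C:6]#[C:9]C#N>>N#C[c:6]1[c:2](-c2ccc(F)cc2)[n:8][o:1][c:9]1C#N`. As drawn, from left to right, this step is a 1,3-dipolar cycloaddition of a nitrile oxide to an alkyne. Two molecules stand on the left. One of them, `[O-:1][N+:8]#[C:2]c1ccc(F)cc1`, carries the chain of C2, N8 and O1 on a benzene ring, opposite the fluorine: C2-N8 is drawn as a triple bond, N8 bears a formal positive charge, and O1, joined to N8 by a single bond, bears a formal negative charge. The other, `N#C[C:6]#[C:9]C#N`, is an unbranched chain of six atoms whose middle bond, C6-C9, is a triple bond. C6 and C9 carry the same group, so the two ends of this molecule are alike as drawn, and joining O1 to either end leads to one structure only. One molecule stands on the right: the isoxazole `N#C[c:9]1[o:1][n:8][c:2](-c2ccc(F)cc2)[c:6]1C#N`, a ring of five atoms in the sequence O1, N8, C2, C6, C9. Two bonds are new: C2-C6 forms between the carbon of the nitrile oxide and one alkyne carbon, and O1-C9 forms between its oxygen and the other alkyne carbon. The new carbon-carbon bond links two carbons that both bear a substituent, while the new carbon-oxygen bond links a cyano-bearing carbon to an oxygen with no substituent. No drawn bond breaks. In a Kekulé drawing of the ring, C2-N8 and C6-C9 are double bonds. The product is drawn with no formal charge on N8 or O1. The geometries, the harmonic frequencies and the energies all come from one level, B3LYP-D3(BJ)/def2-SVP in the gas phase; for both reaction energies the reactant side's energy is taken off the product side's: a difference between the separate, relaxed molecules of the two sides; the class is one in which two molecules become one; 298.15 K, every species an ideal gas at 1 atm. The correction of this step is +14.6 kcal/mol: its reaction energy is -74.3 kcal/mol in electronic energy and -59.7 kcal/mol in free energy. By itself the entropy term is +12.1 kcal/mol: of two molecules' translation and rotation only one molecule's is left in the product; the rest of the correction, +2.5 kcal/mol, is zero-point energy and thermal enthalpy. Over 22,021 computed steps of every class in which two molecules become one (up to 28 non-hydrogen atoms), the median of the corrections is +18.1 kcal/mol and four in five fall between +16.1 kcal/mol and +19.7 kcal/mol; for a step whose class is not counted, that gives: electronic reaction energy plus 18.1 kcal/mol, margin 2.0 kcal/mol. That count is mostly of cycloadditions, though, and a whole class of any kind can lie outside its margin, often at about 15 kcal/mol. For the 231 steps counted in this class alone the correction has a median of +18.6 kcal/mol and spans +17.1 kcal/mol to +20.4 kcal/mol in four cases of five; this step's own correction lies under that range. For a further step of the class: add 18.6 kcal/mol to its electronic reaction energy to obtain the one in free energy; margin 1.8 kcal/mol, that range's farthest reach from its median; a margin here is on the correction alone, not on the reaction energy's own accuracy. For this step the coarser estimate is -56.2 kcal/mol, the computed value -59.7 kcal/mol: 3.5 kcal/mol away, outside the coarser rule's margin of 2.0 kcal/mol. The class's rule, worked likewise: -74.3 kcal/mol plus 18.6 kcal/mol gives -55.7 kcal/mol, 4.0 kcal/mol from the computed -59.7 kcal/mol, outside the class's margin of 1.8 kcal/mol; on this step the rule by the count of molecules is the closer of the two.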